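The bonds to be made and broken in `[H]/N=[CH:8]\C.[H]/N=[C:9](/C)[N:1](C)N>>C[NH:1]N.[H]/N=[C:9](C)\[C:8](C)=N\[H]` are these: C9-C8 and N1-H8 form, C8-H8 and N1-C9 break. Sorted by what happens to the bonds, this step stands with steps that start from two molecules, from a public data set, recomputed alike, in which likewise a carbon-carbon bond forms, a hydrogen-nitrogen bond forms, a carbon-hydrogen bond breaks and a carbon-nitrogen bond breaks. In the steps of one class the same bonds change and the same ones share an atom; the members have at most 10 non-hydrogen atoms. One reactant, `[H]/N=[CH:8]\C`, is an imine: C8 bears a methyl group and the hydrogen H8, and a double bond ties it to a nitrogen that carries one hydrogen. The other reactant, `[H]/N=[C:9](/C)[N:1](C)N`, has a carbon-nitrogen double bond of the same kind at C9, again to a nitrogen with one hydrogen; C9 also bears a methyl group, and in the place that H8 takes on C8 it holds a single bond to N1. N1 bears a methyl group and an amino group, and two nitrogen atoms stand directly bonded in this reactant. H8 and N1 belong to different molecules in the reactants, as do C8 and C9. At the saddle point the reacting atoms C8, C9, N1 and H8 form a ring of four atoms. The products are `C[NH:1]N`, in which N1 now bears the former H8 beside its methyl and amino groups, and `[H]/N=[C:9](C)\[C:8](C)=N\[H]`, whose new C9-C8 bond joins two carbons that each bear a methyl group and a double bond to a nitrogen with one hydrogen. The geometries come from B3LYP-D3(BJ)/def2-SVP; the barriers, electronic energies in the gas phase, count from the separated molecules. +3.5 kcal/mol: by so much this step's barrier moves from B3LYP-D3(BJ)/def2-SVP, 69.1 kcal/mol, to ωB97M-V/def2-TZVP, 72.6 kcal/mol. The class's own record, 130 steps computed alike: a median move of +4.6 kcal/mol, eight of ten from +3.1 kcal/mol to +6.4 kcal/mol: this step lies inside that span. An estimate for a next step of the class computed alike: its barrier at B3LYP-D3(BJ)/def2-SVP and the class's median on top, 1.8 kcal/mol either way, for the barrier at ωB97M-V/def2-TZVP; eight of ten or more of the counted steps bear that out. Taken as it is, this step's barrier at B3LYP-D3(BJ)/def2-SVP misses the one at ωB97M-V/def2-TZVP by 3.5 kcal/mol; with the median added the sum reads 73.7 kcal/mol and misses by 1.1 kcal/mol: within the allowance. This step is one of the 130 steps counted.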